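I start with the frontier orbitals of the two molecules. Partner A is `[CH2:7]=[N+:3]1CCC(=O)[N-:9]1`, which bears N3, C7 and N9, and partner B is `C[C:8](C)=[N:2]CC#N`, which bears N2 and C8. Partner A has the HOMO of partner A at -6.2 eV at B3LYP-D3(BJ)/def2-SVP and the LUMO of partner A at -1.7 eV at B3LYP-D3(BJ)/def2-SVP. Partner B has the HOMO of partner B at -7.1 eV at B3LYP-D3(BJ)/def2-SVP and the LUMO of partner B at -0.6 eV at B3LYP-D3(BJ)/def2-SVP. Which filled orbital faces which empty one? I pair them crosswise. The gap from the HOMO of partner A to the LUMO of partner B at B3LYP-D3(BJ)/def2-SVP, 5.6 eV, and the gap from the HOMO of partner B to the LUMO of partner A at B3LYP-D3(BJ)/def2-SVP, 5.4 eV, are about the same. I note that and turn to the drawing.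

Here is the step, with its labels: `O=C1CC[N+:3](=[CH2:7])[N-:9]1.C[C:8](C)=[N:2]CC#N>>C[C:8]1(C)[CH2:7][N:3]2CCC(=O)[N:9]2[N:2]1CC#N`. The step drawn here, read from left to right, is a 1,3-dipolar cycloaddition of an azomethine imine to an imine. This way round is one of two ways in which these two partners could add; calculation alone does not settle which way such partners take in an experiment.

I go through partner A. C7 is a methylene end, doubly bonded to N3. N3 carries the formal positive charge. N9 carries the formal negative charge and sits in the ring between N3 and the carbonyl carbon. Now partner B. C8 bears two methyl groups and is doubly bonded to N2. N2 bears the cyanomethyl group.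

Now I list the bond changes. Two bonds form: C7-C8 and N9-N2. C7-N3 drops to a single bond. C8-N2 drops to a single bond. The product is two five-membered rings sharing one edge.

That leaves me three questions. What do the new bonds look like at the saddle point? Which of them has come further? How high is the climb?

I take the geometry next. The transition state has the exo shape, with a single imaginary frequency of 480i cm-1. The path has a single stage. The optimised structure has 1.92 Å for C7-C8 and 2.22 Å for N9-N2 at the transition state. For comparison, the finished ring has C7-C8 measuring 1.56 Å at the product end of the path and N9-N2 measuring 1.38 Å.

Lengths alone leave my second question open, so I need bond orders. The bond orders are of Wiberg's kind, in the IAO basis and the charges are IAO charges, at B3LYP-D3(BJ)/def2-SVP. The saddle point carries a bond order of 0.55 for C7-C8 at the transition state and a bond order of 0.30 for N9-N2. At the transition state, C7-C8 is further along than N9-N2. In numbers, C7-C8 stands at 57% of its change in bond order at the transition state, and N9-N2 stands at 29% of its change in bond order. What about the two drawn double bonds? I read a bond order of 1.24 for C7-N3 and a bond order of 1.37 for C8-N2. Next I ask what the motion across the saddle point does. C7-C8 makes up 88% of the stretching of the two forming bonds in the imaginary mode.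

Where does this point lie between the two ends? On average the two forming bonds stand at 43% of their change in bond order at the transition state, and this is a central transition state.

Last come the energies. Energies are given in electronic energy with zero-point energy at ωB97M-V/def2-TZVP//B3LYP-D3(BJ)/def2-SVP in the gas phase and a barrier is counted from the separated molecules, unless something else is named. The step has a barrier of 21.0 kcal/mol in electronic energy with zero-point energy above the separated molecules at ωB97M-V/def2-TZVP//B3LYP-D3(BJ)/def2-SVP in the gas phase. Where does it end? The two sides differ by a -11.2 kcal/mol reaction energy in electronic energy with zero-point energy between the separate, relaxed molecules of the two sides at ωB97M-V/def2-TZVP//B3LYP-D3(BJ)/def2-SVP in the gas phase.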